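`C[N:5]=[N+:4]=[N-:2].COC(=O)[C:7](CO)=[CH2:9]>>COC(=O)[C@@:7]1(CO)[N:5](C)[N:4]=[N:2][CH2:9]1`

`C[N:5]=[N+:4]=[N-:2].CC[C:7](C(=O)OC)=[CH2:9]>>CC[C@:7]1(C(=O)OC)[N:5](C)[N:4]=[N:2][CH2:9]1`

Taken from left to right as drawn, the one reaction is a 1,3-dipolar cycloaddition of an azide to an alkene and so is the other.

One group separates the two reactions: the hydroxymethyl member carries a hydroxymethyl group on C7 where the ethyl member carries an ethyl group. On the left-hand side of each reaction stand two molecules. One is the azide, with the nitrogen chain N5, N4, N2 and a methyl group on N5. The other is an alkene whose double bond joins C7 to the methylene carbon C9, and C7 also bears the ester group. On the right-hand side stands one molecule, in which C7, N5, N4, N2 and C9 make up a ring of five atoms. In both reactions N5-C7 forms and N2-C9 forms; these are the two bonds that the right-hand side has and the left-hand side has not. C7-C9 drops to a single bond, N5-N4 drops to a single bond, and the formal charges on N4 and N2 are gone. The changed group stands on C7 on each side, directly on an atom whose bonds change: on the left-hand side C7 is an alkene carbon, and on the right-hand side it is a ring carbon bonded to N5 and C9.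

Gas phase and electronic energy are common to the four reaction energies; lower means further towards the negative; at 1.0 kcal/mol or less apart, two reaction energies are too close to call; the same structures, those optimised at B3LYP-D3(BJ)/def2-SVP, are used at both levels; a reaction energy is, for both members, the difference between the separate, relaxed molecules of the two sides, left-hand side subtracted from right-hand side.

For the reaction energy at B3LYP-D3(BJ)/def2-SVP the calculation returns -28.8 kcal/mol for the hydroxymethyl member and -26.0 kcal/mol for the ethyl member: the hydroxymethyl member is lower in reaction energy by 2.8 kcal/mol.

The hydroxymethyl member has a reaction energy of -30.4 kcal/mol at ωB97M-V/def2-TZVP, the ethyl member one of -28.8 kcal/mol; the two differ by 1.6 kcal/mol, with the hydroxymethyl member the lower.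

The ethyl member's reaction energy less the hydroxymethyl member's equals the energy of an exchange on paper, in which the ethyl member's reaction runs forwards and the hydroxymethyl member's backwards.

Between B3LYP-D3(BJ)/def2-SVP and ωB97M-V/def2-TZVP the shifts in reaction energy are -1.6 kcal/mol for the hydroxymethyl member, -2.8 kcal/mol for the ethyl member; with its sign, the difference is +2.8 kcal/mol before and +1.6 kcal/mol after the change, 1.2 kcal/mol apart.

From 505 reactions of this class 490 pairs were formed and counted: by size, reaction energies shift by 2.9 kcal/mol in the median and differences change by 0.4 kcal/mol; eight in ten differences change by no more than 0.9 kcal/mol; 350 pairs can be ranked at B3LYP-D3(BJ)/def2-SVP, and at ωB97M-V/def2-TZVP the ranking is unchanged in 297, reversed in 3 and lost, as too close, in 50; this pair is part of that count.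

In the case of one more pair from this class, the difference at B3LYP-D3(BJ)/def2-SVP serves as the estimate at ωB97M-V/def2-TZVP, to within 0.9 kcal/mol eight times out of ten; in 297 of the 350 ranked pairs the lower member stays the same; the 0.4 kcal/mol of a difference compares with 2.9 kcal/mol for a reaction energy on its own: at least double; whether either level is right in itself, these counts do not say.

Held against that rule, this pair's difference changes by 1.2 kcal/mol, outside the rule's 0.9 kcal/mol; at B3LYP-D3(BJ)/def2-SVP as at ωB97M-V/def2-TZVP, the lower reaction energy belongs to the hydroxymethyl member.

How often such an estimate holds was counted on some computed cases of the class; for further cases it may hold less often.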